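`CC(=O)[C:2](=[O:6])[C@@H:9](C)[Si:7](C)(C)C`

Notes to self on one step, and on what "the barrier" means for it. C2 is a carbonyl carbon: it carries O6 and has an acetyl group on one side and C9 on the other. C9 is a stereocentre with a methyl group, a hydrogen and the trimethylsilyl group, which is attached through Si7. The step as drawn is `CC(=O)[C:2](=[O:6])[C@@H:9](C)[Si:7](C)(C)C>>CC(=O)/[C:2]([O:6][Si:7](C)(C)C)=[CH:9]/C`.

Reading across the arrow, Si7-O6 forms and Si7-C9 breaks. C9-C2 rises to a double bond and C2-O6 drops to a single bond. The acetyl group stays on C2, and C9 keeps its methyl group and its hydrogen.

As drawn, from left to right, this step is a 1,3-shift of a silyl group from carbon to oxygen.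

There is one saddle point here, but several numbers can be attached to it. How high is the barrier? From where is it counted? How far does the number move when the level changes, and how far when the medium changes?

Convention for these notes: what follows is electronic energy at ωB97M-V/def2-TZVP on geometries from B3LYP-D3(BJ)/def2-SVP in the gas phase wherever nothing else is named, with each barrier counted from the reactant at its lowest located minimum. On that footing, the step faces a 40.2 kcal/mol barrier in electronic energy above the reactant at its lowest located minimum at ωB97M-V/def2-TZVP//B3LYP-D3(BJ)/def2-SVP in the gas phase.

The end of the path on the reactant side has a minimum of its own, which offers a second starting point. Counted from there, the calculation has a 39.3 kcal/mol barrier in electronic energy above the minimum at the reactant end of the path at ωB97M-V/def2-TZVP//B3LYP-D3(BJ)/def2-SVP in the gas phase.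

Next, the same geometries under other levels. With the saddle point and the minima on both sides kept as optimised at B3LYP-D3(BJ)/def2-SVP, the barrier in electronic energy above the reactant at its lowest located minimum in the gas phase comes to 44.2 kcal/mol at B3LYP-D3(BJ)/def2-SVP, 42.0 kcal/mol at B3LYP/6-31G(d), 43.1 kcal/mol at PBE0-D3(BJ)/def2-SVP, 45.5 kcal/mol at ωB97X-D/6-311+G(d,p) and 40.2 kcal/mol at ωB97M-V/def2-TZVP.

Now each one against the level of the geometry, starting with the unadorned hybrid on the small basis. In electronic energy in the gas phase, the change from B3LYP-D3(BJ)/def2-SVP to B3LYP/6-31G(d)//B3LYP-D3(BJ)/def2-SVP lowers the barrier, counted from the reactant at its lowest located minimum, by 2.2 kcal/mol (this shift includes the effect of dropping the dispersion correction). Next in line, in electronic energy in the gas phase, the change from B3LYP-D3(BJ)/def2-SVP to PBE0-D3(BJ)/def2-SVP//B3LYP-D3(BJ)/def2-SVP lowers the barrier, counted from the reactant at its lowest located minimum, by 1.1 kcal/mol. The third comparison is this one: in electronic energy in the gas phase, the change from B3LYP-D3(BJ)/def2-SVP to ωB97X-D/6-311+G(d,p)//B3LYP-D3(BJ)/def2-SVP raises the barrier, counted from the reactant at its lowest located minimum, by 1.3 kcal/mol.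

The medium comes last, with two solvents, each under two continuum models. Going from the gas phase to a conductor-like polarizable continuum model of acetonitrile at B3LYP-D3(BJ)/def2-SVP, in electronic energy, lowers the barrier, counted from the reactant at its lowest located minimum, by 2.0 kcal/mol. Under the other model of that solvent, going from the gas phase to the SMD (solvation model based on density) continuum model of acetonitrile at B3LYP-D3(BJ)/def2-SVP, in electronic energy, lowers the barrier, counted from the reactant at its lowest located minimum, by 1.8 kcal/mol. Turning to the second solvent, going from the gas phase to a conductor-like polarizable continuum model of toluene at B3LYP-D3(BJ)/def2-SVP, in electronic energy, moves the barrier, counted from the reactant at its lowest located minimum, by 0.9 kcal/mol, which counts as about the same. With its other model, going from the gas phase to the SMD (solvation model based on density) continuum model of toluene at B3LYP-D3(BJ)/def2-SVP, in electronic energy, moves the barrier, counted from the reactant at its lowest located minimum, by 0.6 kcal/mol, which counts as about the same.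

Where does the step lead? The step has a reaction energy in electronic energy between the minima at the two ends of the path at B3LYP-D3(BJ)/def2-SVP in the gas phase that comes to -16.7 kcal/mol. The path shows a reaction energy in electronic energy between the minima at the two ends of the path at ωB97M-V/def2-TZVP//B3LYP-D3(BJ)/def2-SVP in the gas phase that comes to -17.3 kcal/mol.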